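I start with what is drawn: `C[CH:9]=[N+:7]=[N-:5].C[Si](C)(C)OC[C:4]#[CH:1]>>C[Si](C)(C)OC[C:4]1=[CH:1][C@@H:9](C)[N:7]=[N:5]1`. C9 carries a methyl group and a hydrogen. N7 sits next to C9, and N5 is the end of the diazo unit. C1 is the terminal alkyne carbon and carries a hydrogen. C4 carries the methylene group that leads through oxygen to the trimethylsilyl group.

The step drawn here, read from left to right, is a 1,3-dipolar cycloaddition of a diazo compound to an alkyne.

I count the changes. C9-C1 forms. N5-C4 forms. C9-N7 drops to a single bond. C1-C4 is triple on the left and double on the right. The product ring has five atoms.

Now the forecaster's view, before any number. The forecaster reasoned that the methyl group on C9 should make the diazo compound a somewhat better nucleophile. The forecaster judged the siloxymethyl group on C4 neither conjugating nor strongly polarizing. It thought the alkyne would behave as an unactivated terminal alkyne. Such an alkyne was thought to be a moderately poor partner for a diazo compound. The forecaster expected both linear partners to pay a distortion cost as they bend. The forecaster reasoned that turning two pi bonds into two sigma bonds would release energy. It thought the saturated C9 would limit that gain. The azo unit in the ring should eat into it too.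

I need numbers now. Here the level is ωB97M-V/def2-TZVP//B3LYP-D3(BJ)/def2-SVP in the gas phase, energies are told in electronic energy and a barrier is measured from the separated molecules, save where something else is named. The height of the climb comes first. The calculation gives a 12.0 kcal/mol barrier at ωB97M-V/def2-TZVP//B3LYP-D3(BJ)/def2-SVP in the gas phase, in electronic energy, above the separated molecules. The blind forecast of 18.0 kcal/mol for the barrier in electronic energy above the separated molecules at ωB97M-V/def2-TZVP//B3LYP-D3(BJ)/def2-SVP in the gas phase turned out 6.0 kcal/mol too high.

I keep the geometries fixed and change only the level. The barrier in electronic energy above the separated molecules in the gas phase, always with the saddle point and the minima on both sides as optimised at B3LYP-D3(BJ)/def2-SVP, comes to 8.6 kcal/mol at B3LYP-D3(BJ)/def2-SVP, 13.2 kcal/mol at B3LYP/6-31G(d), 8.0 kcal/mol at PBE0-D3(BJ)/def2-SVP, 9.5 kcal/mol at PBE0-D3(BJ)/def2-TZVP and 12.0 kcal/mol at ωB97M-V/def2-TZVP. I set each one against the level of the geometry, one at a time. To begin with, from B3LYP-D3(BJ)/def2-SVP to B3LYP/6-31G(d)//B3LYP-D3(BJ)/def2-SVP the barrier, counted from the separated molecules, rises by 4.6 kcal/mol; both barriers are in electronic energy in the gas phase. Next, from B3LYP-D3(BJ)/def2-SVP to PBE0-D3(BJ)/def2-SVP//B3LYP-D3(BJ)/def2-SVP the barrier, counted from the separated molecules, moves by 0.6 kcal/mol: the two values count as about the same; both barriers are in electronic energy in the gas phase. Then, from B3LYP-D3(BJ)/def2-SVP to PBE0-D3(BJ)/def2-TZVP//B3LYP-D3(BJ)/def2-SVP the barrier, counted from the separated molecules, moves by 0.9 kcal/mol: the two values count as about the same; both barriers are in electronic energy in the gas phase.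

I add the continuum media last, again one at a time. Going from the gas phase to a conductor-like polarizable continuum model of acetonitrile at B3LYP-D3(BJ)/def2-SVP, in electronic energy, moves the barrier, counted from the separated molecules, by 0.9 kcal/mol: the two values count as about the same. Next, going from the gas phase to the SMD (solvation model based on density) continuum model of acetonitrile at B3LYP-D3(BJ)/def2-SVP, in electronic energy, moves the barrier, counted from the separated molecules, by 0.3 kcal/mol: the two values count as about the same. After that, going from the gas phase to a conductor-like polarizable continuum model of toluene at B3LYP-D3(BJ)/def2-SVP, in electronic energy, moves the barrier, counted from the separated molecules, by 0.6 kcal/mol: the two values count as about the same. Finally, going from the gas phase to the SMD (solvation model based on density) continuum model of toluene at B3LYP-D3(BJ)/def2-SVP, in electronic energy, moves the barrier, counted from the separated molecules, by 0.1 kcal/mol: the two values count as about the same.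

Where does the step lead? The step shows a reaction energy of -57.6 kcal/mol at ωB97M-V/def2-TZVP//B3LYP-D3(BJ)/def2-SVP in the gas phase, in electronic energy, between the minima at the two ends of the path. I also note a reaction energy of -53.3 kcal/mol at B3LYP-D3(BJ)/def2-SVP in the gas phase, in electronic energy, between the minima at the two ends of the path. Last comes a reaction energy of -61.2 kcal/mol at ωB97M-V/def2-TZVP//B3LYP-D3(BJ)/def2-SVP in the gas phase, in electronic energy, between the separate, relaxed molecules of the two sides. The blind forecast of -36.0 kcal/mol for the reaction energy in electronic energy between the separate, relaxed molecules of the two sides at ωB97M-V/def2-TZVP//B3LYP-D3(BJ)/def2-SVP in the gas phase turned out 25.2 kcal/mol too high.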